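On the board we have two dienes and one aldehyde, and we start with what the drawing gives us. Here is the methoxy member as a reaction: `CO/[CH:5]=[CH:6]/[CH:1]=[CH:9]/C.FC[CH:7]=[O:4]>>CO[C@@H:5]1[CH:6]=[CH:1][C@H:9](C)[C@H:7](CF)[O:4]1`. The diene `C/[CH:9]=[CH:1]/[CH:6]=[CH:5]/OC` carries its methoxy group on C5 and a methyl group on C9, and the aldehyde `[O:4]=[CH:7]CF` carries a fluoromethyl group on C7. In the acetoxy member, the diene `C/[CH:9]=[CH:1]/[CH:6]=[CH:5]/OC(C)=O` has an acetoxy group on that same C5, and the aldehyde stays as it is. The one change therefore sits directly on an atom that gains a bond. C9-C7 forms and C5-O4 forms, C1-C6 rises to a double bond, and C5-C6, C1-C9 and C7-O4 drop to single bonds.

From these structures alone, one would expect the oxygen on C5 to matter through what it can push into the diene. The forecaster pictured the diene giving electron density to the aldehyde carbonyl. The forecaster reasoned that a methoxy oxygen should have its lone pair free for the diene. It argued that an acetoxy oxygen would already have its lone pair drawn toward the ester carbonyl. The forecaster concluded that the acetoxy diene would be the weaker nucleophile and that the methoxy member would have the lower barrier, and it guessed the size of the gap between the two barriers.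

We need a convention for the energies: unless something else is named, barriers are counted from the separated molecules and given in electronic energy, in the gas phase, at ωB97M-V/def2-TZVP//B3LYP-D3(BJ)/def2-SVP. Take the ranking of the two members: the blind forecast that the methoxy member would have the lower barrier holds: the barrier in electronic energy above the separated molecules at ωB97M-V/def2-TZVP//B3LYP-D3(BJ)/def2-SVP in the gas phase for the acetoxy member, 18.2 kcal/mol, is higher than that for the methoxy member, 15.8 kcal/mol. The blind forecast of 3.0 kcal/mol for the gap by which the methoxy member would lie below the other, both barriers taken in electronic energy above the separated molecules at ωB97M-V/def2-TZVP//B3LYP-D3(BJ)/def2-SVP in the gas phase, came out 0.6 kcal/mol too large, which counts as a hit. Across the pair, the barrier in electronic energy above the separated molecules at ωB97M-V/def2-TZVP//B3LYP-D3(BJ)/def2-SVP in the gas phase of the acetoxy member lies 2.4 kcal/mol above that of the methoxy member.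

Now the transition states, one bond at a time. In both members the reacting atoms form a ring of six atoms at the transition state, and the shape is endo. The varied group stands on C5, and the bond to ask about is C5-O4. C5-O4 at the transition state of the acetoxy member, 2.05 Å, is shorter than that bond at the transition state of the methoxy member, 2.14 Å. The other forming bond is C9-C7, and we also want the progress of the two bonds as a pair. A word on our yardstick: the bond orders are of Wiberg's kind, in the IAO basis, at B3LYP-D3(BJ)/def2-SVP. The two members are about the same in the C9-C7 distance and the mean share of their change in bond order that the two forming bonds have made, all at the transition state. Within each member we can compare the two forming bonds. At the transition state of the methoxy member, C9-C7 is further along than C5-O4, and C9-C7 is further along than C5-O4 at the transition state of the acetoxy member. How evenly do the two forming bonds change? The synchronicity at the transition state of the methoxy member, 0.69, is smaller than that at the transition state of the acetoxy member, 0.78. Where on the path do the two transition states stand? The transition state is early in both members. And where does the step end? The reaction energy in electronic energy between the separate, relaxed molecules of the two sides at ωB97M-V/def2-TZVP//B3LYP-D3(BJ)/def2-SVP in the gas phase for the methoxy member, -30.7 kcal/mol, and that for the acetoxy member, -31.6 kcal/mol, are about the same.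

Does the C5-O4 distance at the transition state go along with the barrier here?

In this pair the lower barrier in electronic energy above the separated molecules at ωB97M-V/def2-TZVP//B3LYP-D3(BJ)/def2-SVP in the gas phase goes with the longer C5-O4 distance at the transition state.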